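Look for the bonds that have to be made and broken, label by label, in the reaction as drawn: `COC(=O)c1ccc([N+:2]([BH3-:5])=[CH2:9])cc1>>COC(=O)c1ccc([N:2]([BH2:5])[CH3:9])cc1`. As drawn, from left to right, this step is a hydride shift from boron to carbon in the Lewis adduct of a borane and an imine. The step starts from the Lewis adduct of the borane and the imine, and the B-N bond stays; the saddle point and the path are computed here for that adduct alone, in the gas phase.

What do you have on the left? You have one molecule, neutral overall but drawn with two formal charges: a plus on N2 and a minus on B5. B5 carries three hydrogens, and H5 is one of them. N2 is double-bonded to C9, a methylene end with two hydrogens. N2 also stands on a benzene ring, and the methyl ester group occupies the position para to N2 on that ring.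

And on the right? You again have one molecule, now drawn with no formal charges at all. Which bond is new there? H5-C9 forms, and C9 now carries three hydrogens as a methyl group. Which bond is gone? B5-H5 breaks, and B5 is left with two hydrogens and is drawn with three bonds where the reactant has four. What happens to the double bond at N2? C9-N2 drops to a single bond. Where does H5 end up, counted from B5? It ends on C9, and N2 is the atom linking B5 and C9.

The class is one in which one molecule becomes another; geometries, harmonic frequencies and energies are all computed at B3LYP-D3(BJ)/def2-SVP in the gas phase; a reaction energy here is the product side's energy less the reactant side's, taken between the reactant and the product, each at its lowest located minimum. This step has an electronic reaction energy of -33.0 kcal/mol; with zero-point energy it stands at -30.8 kcal/mol: a correction of +2.2 kcal/mol. With the count of molecules unchanged no vibration is won from free motion or lost to it; each vibration holds zero-point energy even at absolute zero, and the correction comes from how stiff the vibrations are on either side. Leaving the class aside and counting all 14,077 computed steps in which one molecule becomes another, none larger than 26 non-hydrogen atoms, 0.0 kcal/mol is the median correction, and from -0.9 kcal/mol to +1.8 kcal/mol lie four in five; without a class to go by, the estimate is the electronic reaction energy itself, give or take 1.8 kcal/mol. Narrowed to this class (90 counted steps) the median correction is +1.8 kcal/mol and four in five fall between +1.1 kcal/mol and +2.8 kcal/mol; this step lies inside that range. The finer rule puts the reaction energy with zero-point energy of a further step of the class at its electronic reaction energy plus 1.8 kcal/mol, margin 1.0 kcal/mol (how far that range reaches from its median); such a margin covers the correction alone and says nothing of how accurate either reaction energy is. On this step the coarser rule adds nothing: -33.0 kcal/mol against -30.8 kcal/mol computed, 2.2 kcal/mol apart, outside the coarser rule's margin of 1.8 kcal/mol. By the class's median, -33.0 kcal/mol plus 1.8 kcal/mol, the estimate for this step is -31.2 kcal/mol: a gap of 0.4 kcal/mol to the computed -30.8 kcal/mol, inside the class's margin of 1.0 kcal/mol; here the class's rule comes nearer.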